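What has to be made and broken in the step `COC(OC)[C:7]([C:1](C)=[CH2:5])=[N+:8]=[N-:6]>>COC(OC)[C:7]1=[C:1](C)[CH2:5][N:6]=[N:8]1`, and where does this step stand within its class?

C5-N6 is the one bond that has to be made. As drawn, from left to right, this step is a 1,5-electrocyclisation of a vinyldiazo compound to a 3H-pyrazole. The reactant is an open chain. Its C7 is the diazo carbon: it holds N8, which carries the formal plus charge, and N8 holds the terminal N6, which carries the formal minus charge. C7 also bears a dimethoxymethyl group, a carbon with one hydrogen and two methoxy groups, and a single bond to C1. C1 bears a methyl group and a double bond to C5, a terminal methylene carbon with two hydrogens. The product is a five-membered ring of C7, C1, C5, N6 and N8, with no formal charge on any atom. Its two nitrogens carry no substituent and are joined to each other by a double bond. No bond has to be broken. In the product ring, C1-C7 rises to a double bond, and C5-C1 and C7-N8 each drop to a single bond.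

Only the level of the energy changes: the geometries are those of B3LYP-D3(BJ)/def2-SVP; each reaction energy is taken between the reactant and the product, each at its lowest located minimum; the comparison is of electronic energies in the gas phase. This step's reaction energy is -8.3 kcal/mol at B3LYP/def2-SVP and -7.1 kcal/mol at B3LYP-D3(BJ)/def2-SVP; the shift is +1.2 kcal/mol. Within the class, over 97 counted steps, the median shift is +0.4 kcal/mol, with eight of ten between 0.0 kcal/mol and +0.7 kcal/mol; among those counted, this step lies over that span. For a further step of this class, the estimate of the reaction energy at B3LYP-D3(BJ)/def2-SVP is the value at B3LYP/def2-SVP plus 0.4 kcal/mol, usually to within 0.4 kcal/mol (how far the span above reaches from its median); such a margin covers the move from one level to the other and says nothing of the error left at the second. Worked on this step, -8.3 kcal/mol plus 0.4 kcal/mol makes -7.9 kcal/mol; at B3LYP-D3(BJ)/def2-SVP the calculation gives -7.1 kcal/mol; the difference, 0.8 kcal/mol, is outside the margin.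

How often such an estimate holds was counted on some computed cases of the class; for further cases it may hold less often.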